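The bonds at stake can be read from the reaction as drawn: `C[C@@:3]1(c2cccc([N+](=O)[O-])c2)[CH:5]=[CH:4][CH2:7][S:1]1(=O)=O>>C/[C:3](c1cccc([N+](=O)[O-])c1)=[CH:5]/[CH:4]=[CH2:7].O=[S:1]=O`. Two bonds have to be broken, C3-S1 and C7-S1, and both end at the same sulfur atom. Nothing has to be made between a new pair of atoms: C3, C5, C4 and C7 are already linked in that sequence in the ring. What changes along this carbon chain is bond order. C3-C5 rises to a double bond, C4-C7 rises to a double bond, and C5-C4 drops to a single bond.

The reactant is a ring of five atoms, S1, C3, C5, C4 and C7, and its one carbon-carbon double bond lies between C5 and C4. S1 carries two oxygen atoms and is bonded to C3 and C7, so it has four neighbours in the ring. In the products it keeps the two oxygens, has no carbon neighbour and leaves as sulfur dioxide. The two carbons that lose sulfur differ. C7 is a methylene carbon with two hydrogens, and it ends as the methylene end of the diene. C3 holds no hydrogen and bears a methyl group and a phenyl ring with a nitro group in the meta position. C3 is a stereocentre in the ring as drawn, and that stereocentre is gone in the diene, where C3 is an alkene carbon. The double bond C3-C5 of the diene is drawn with its geometry specified: the methyl group stands trans to C4. The methyl and nitrophenyl groups come through unchanged as drawn.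

All of this belongs to one step, with one saddle point between the ring and the two products, and the question is how high that saddle point stands.

Each number in a solvent rests on single points at the gas-phase geometries, in electronic energy at B3LYP-D3(BJ)/def2-SVP, and is set against the gas phase; the barrier is counted from the minimum at the reactant end of the path; up to 0.5 kcal/mol counts as about the same.

For the loss of sulfur dioxide from the ring, the calculation finds a barrier of 18.5 kcal/mol in the gas phase.

For acetonitrile, the conductor-like model raises the barrier by 0.8 kcal/mol; SMD raises it by 0.8 kcal/mol.

For toluene, the conductor-like model raises the barrier by 0.5 kcal/mol; SMD raises it by 0.4 kcal/mol: both count as about the same as in the gas phase.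

Acetonitrile and toluene leave the barrier about where the other does, 0.3 kcal/mol apart, both in the conductor-like model.

By charge is meant the IAO charge.

The labelled atoms are, as drawn, S1 and the ring carbons C3, C5, C4 and C7: C3-S1 and C7-S1 break at them, C3-C5 and C4-C7 rise to double bonds, and C5-C4 drops to a single bond.

Signs aside, the labelled atoms bear 0.60 e less charge at the transition state than at the reactant end of the path.

Of every 100 steps computed alike whose labelled atoms bear over 0.10 e less charge, signs aside, at the transition state, acetonitrile in the conductor-like model lowers the barrier in 31, leaves it about the same in 37 and raises it in 32: this step is one of the 32 with the higher barrier; in SMD acetonitrile raises this step's barrier. B3LYP-D3(BJ)/def2-SVP puts this step's gas-phase barrier too low: on the same geometries ωB97M-V/def2-TZVP gives 32.4 kcal/mol.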